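`Cl[C:8]#[N+:2][N-:6]c1ccccc1.OC[C:4]#[CH:3]`

The only change sits on C4: `OC[C:4]#[CH:3]` carries a hydroxymethyl group there, and `C[C:4]#[CH:3]` carries a methyl group. Both alkynes meet the same partner, `Cl[C:8]#[N+:2][N-:6]c1ccccc1`, a chain of C8, N2 and N6 with chlorine on C8, a phenyl ring on N6, a positive formal charge on N2 and a negative one on N6.

The hydroxymethyl reaction as drawn is `Cl[C:8]#[N+:2][N-:6]c1ccccc1.OC[C:4]#[CH:3]>>OC[c:4]1[n:6](-c2ccccc2)[n:2][c:8](Cl)[cH:3]1`. C8-C3 forms and N6-C4 forms, and C3, C4, N6, N2 and C8 end up in one five-membered ring. The methyl reaction draws the same way. The varied group therefore stands directly on an atom that gains a bond, and its neighbour C3 is the terminal carbon of the alkyne.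

What does a change on that atom do to the barrier? For the energies, the level is ωB97M-V/def2-TZVP//B3LYP-D3(BJ)/def2-SVP in the gas phase, the energies are given in electronic energy and a barrier is counted from the separated molecules, unless something else is named. In the calculation, from the methyl member to the hydroxymethyl member the barrier in electronic energy above the separated molecules at ωB97M-V/def2-TZVP//B3LYP-D3(BJ)/def2-SVP in the gas phase goes down by 4.3 kcal/mol, from 5.3 kcal/mol to 1.0 kcal/mol.

What do the two transition states look like? For what comes next, by bond order is meant the Wiberg bond order in the IAO basis, by charge the IAO charge, at B3LYP-D3(BJ)/def2-SVP. Where on the path do they lie? Here, the transition state is early in both members.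

How far have the new bonds come, and what happens at N6 and C3, the atoms that meet the group's carbon and its partner? The calculation has it that the two members are about the same in the mean share of their change in bond order that the two forming bonds have made, the charge on N6 and the charge on C3, all at the transition state.

What charge sits on the carbon that carries the group? C4 holds 0.00 e on C4 at the transition state of the methyl member, set beside -0.02 e on C4 at the transition state of the hydroxymethyl member.

What of the carbon bearing chlorine, at the other end of the partner? C8 holds -0.05 e on C8 at the transition state of the methyl member, set beside -0.03 e on C8 at the transition state of the hydroxymethyl member.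

How evenly do the two new bonds change in each member? For this measure, the synchronicity at the transition state of the methyl member, 0.77, is larger than that at the transition state of the hydroxymethyl member, 0.70.

Where does the step end, once the ring is closed? At the far side of the path, the reaction energy in electronic energy between the separate, relaxed molecules of the two sides at ωB97M-V/def2-TZVP//B3LYP-D3(BJ)/def2-SVP in the gas phase for the methyl member, -115.6 kcal/mol, is higher than that for the hydroxymethyl member, -118.6 kcal/mol.

How far does the effect on the barrier hang on the level? The barrier in electronic energy above the separated molecules at B3LYP-D3(BJ)/def2-SVP in the gas phase for the methyl member, 1.2 kcal/mol, is higher than that for the hydroxymethyl member, -6.6 kcal/mol.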